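`C[Si](C)(C)[C:8]1=[CH:1][C:4](=O)[C@@H:3]1F`

The bonds to keep an eye on are C4-C3, C4-C1, C8-C3 and C1-C8, all labelled in `C[Si](C)(C)[C:8]1=[CH:1][C:4](=O)[C@@H:3]1F>>C[Si](C)(C)/[C:8]([CH:1]=[C:4]=O)=[CH:3]/F`. As drawn, from left to right, this step is an electrocyclic ring opening of a cyclobutenone to a vinylketene. The reactant is a four-membered ring ketone with one carbon-carbon double bond in the ring. The product is an open chain, a vinylketene whose vinyl end carries the fluorine. C4-C3 breaks, and that is the one bond in the drawing that disappears outright. No pair of atoms that stood apart on the left is joined on the right. With that cut made, the four ring atoms become a chain running C3, C8, C1, C4. C4-C1 rises to a double bond, which turns the carbonyl carbon C4 into the central carbon of the ketene. C8-C3 rises to a double bond, which makes a new alkene at the fluorine end. C1-C8 drops to a single bond, and it is now the link between that alkene and the ketene. C8 carries the trimethylsilyl group, and C1 carries one hydrogen. C3 carries the fluorine and one hydrogen; it is the stereocentre of the reactant and an alkene carbon of the product. Across C8-C3 the product as drawn places the fluorine trans to the trimethylsilyl group. Both reaction energies are differences between the reactant and the product, each at its lowest located minimum, product side less reactant side; the level is B3LYP-D3(BJ)/def2-SVP in the gas phase, for geometries and harmonic frequencies too; throughout this class one molecule becomes another. This step's reaction energy: -7.6 kcal/mol in electronic energy, -8.3 kcal/mol with zero-point energy; the correction is -0.7 kcal/mol. The correction is a change in zero-point energy, the energy that every vibration keeps even at absolute zero: no molecule is gained or lost here, so the correction reflects stiffer or softer vibrations, not more or fewer of them. For the 14,077 computed steps of whatever class in which one molecule becomes another, the largest with 26 non-hydrogen atoms, the median of the corrections is 0.0 kcal/mol and four in five fall between -0.9 kcal/mol and +1.8 kcal/mol; so a step of no known class is estimated by its electronic reaction energy unchanged, with 1.8 kcal/mol as the margin. Narrowed to this class (919 counted steps) the median correction is -1.0 kcal/mol and four in five fall between -1.3 kcal/mol and -0.6 kcal/mol; this step's own correction lies inside that range. For a further step of the class: take 1.0 kcal/mol off its electronic reaction energy to obtain the one with zero-point energy; margin 0.4 kcal/mol, that range's farthest reach from its median; the two margins come from how far the corrections scatter; the error of the level itself is in neither. This step by the coarser rule: -7.6 kcal/mol unchanged, against -8.3 kcal/mol from the calculation, a gap of 0.7 kcal/mol, inside that rule's margin of 1.8 kcal/mol. By the class's rule the estimate is -7.6 kcal/mol less 1.0 kcal/mol, or -8.6 kcal/mol: a gap of 0.3 kcal/mol to the computed -8.3 kcal/mol, inside that rule's margin of 0.4 kcal/mol; of the two the class's rule lands nearer.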